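A: How high is the barrier of this step?

B: Take the drawing first, and read it from the metal outward. `[Au+:1]<-1(<-[C:4](CN[C:5](C[C@@H]2C=C(C(=O)[C@@H]2C/C=C\CC)Cl)=[O:2])#[CH:3]1)<-[C]1N(c2c(cccc2C)C)C=CN1c1c(C)cccc1C>>[Au:1](/[CH:3]=[C:4]1/[O:2][C:5](C[C@@H]2C=C(Cl)C(=O)[C@@H]2C/C=C\CC)=[NH+]C1)<-[C]1N(c2c(C)cccc2C)C=CN1c1c(cccc1C)C`

Behind structures and energies stands a neural network potential named OrbMol v2.

A: What sits on the metal?

B: In the starting complex Au1 holds a dixylyl imidazolylidene carbene. Arrows mark atoms through which ligands lend electrons to the metal, and arrows from neighbouring carbons stand together for one side-on hold. Beside the carbene, gold holds the terminal alkyne C3-C4 side-on. C4 carries a methylene group, and that group is bonded to the amide nitrogen. C5 is the amide carbon, with O2 on it. A second methylene group leads from C5 to a cyclopentenone ring that bears a chlorine and a pentenyl chain. The complex is a singly charged cation, taken without a counterion.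

A: Which atoms move?

B: The step is the attack of an amide oxygen on an alkyne bound to gold. As the drawing has it, C4-O2 forms while Au1-C4 breaks. In the end drawing O2, C5, the nitrogen, the methylene carbon and C4 make a five-membered ring. Gold sits on C3, and the ring nitrogen carries a hydrogen and the positive charge.

A: How far has O2 travelled at the saddle point?

B: At the transition state C4-O2 is 2.06 Å, at the end 1.47 Å.

A: And what does gold do on the alkyne?

B: Au1-C4 is 2.27 Å at the start, 2.64 Å in the transition state and 2.91 Å at the end. At the start Au1-C3 is 2.22 Å, at the saddle point 2.11 Å, at the end 2.04 Å. The angle Au1-C3-C4 reads 100° at the saddle, against 77° at the start and 118° at the end.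

A: Do the alkyne and the amide change as well?

B: C3-C4 moves from 1.22 Å at the start to 1.25 Å at the saddle point and to 1.31 Å at the end. O2-C5 runs from 1.22 Å at the start to 1.24 Å in the transition state and to 1.29 Å at the end. Now the energies. OrbMol v2 aims to copy ωB97M-V/def2-TZVPD; a small network taught at that level on like steps corrected its electronic energies.

A: And the barrier I asked about?

B: Counting starts at the first minimum, with gas-phase electronic energy. The step asks for a climb of 7.5 kcal/mol to the saddle point. The barrier belongs to one starting conformer. The step ends 6.5 kcal/mol below its start.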